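`C=[C:5]=[O:1].C[C:8](C)=[C:2]=O`

The question is how far along its path the saddle point of this step between two ketenes lies, how that position goes with the reaction energy within its class and from class to class, and whether this step goes with its class.

Two methyl groups sit on C8, and the only other atom attached to that carbon is C2. Next to it, C2 carries a terminal oxygen through a double bond and no other group. On the partner, C5 carries a methylene end on one side and O1 on the other, and O1 is a terminal oxygen with no substituent. The step as drawn is `C=[C:5]=[O:1].C[C:8](C)=[C:2]=O>>C=[C:5]1[O:1][C:2](=O)[C:8]1(C)C`. The step drawn here, read from left to right, is a [2+2] cycloaddition of two ketenes to a 4-alkylidene beta-lactone (the diketene type).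

The reactant `C=[C:5]=[O:1]` is ketene itself, with two hydrogens on its methylene end and none on C5. The reactant `C[C:8](C)=[C:2]=O` is dimethylketene, in which C2 is the central carbon of the ketene unit. The product `C=C1OC(=O)C1(C)C` keeps every atom of both reactants.

Two bonds form, and each joins one ketene to the other. C8-C5 forms between the carbon bearing the methyl groups and the central carbon of ketene. C2-O1 forms between the central carbon of dimethylketene and the oxygen of ketene. In the same step C8-C2 drops to a single bond, and C5-O1 drops to a single bond.

The product holds a four-membered ring of three carbons and one oxygen. Going round it from C5, one meets O1, C2 and C8, and C8 closes back onto C5. The new bonds and the old ones alternate around this ring, with C8-C5 and C2-O1 opposite each other. C8 ends as a quaternary carbon, bonded to its two methyl groups, to C2 and to C5. C2 is now a carbonyl carbon, its terminal oxygen still doubly bonded to it. The methylene end stays doubly bonded to C5, so the product carries an exocyclic double bond at that carbon.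

Energies are electronic, at B3LYP-D3(BJ)/def2-SVP in the gas phase, counted from the complex of the two partners; how far a bond has come means the share made of its change in Wiberg bond order between the path's two ends. The barrier comes to 21.7 kcal/mol, the reaction energy to -26.7 kcal/mol. At the saddle point C8-C5 measures 1.71 Å (bond order 0.65) and C2-O1 measures 2.40 Å (bond order 0.13). At the saddle point the two forming bonds have come 40% of their way on the mean; its class, 251 steps computed alike, has a median of 33%, with eight of ten from 26% to 44%: this step lies inside that span. Cut in two at their median reaction energy, -30.8 kcal/mol, these steps part so: the more downhill half has its saddle points at a median of 28%, the other half at 39%: in this class the bonds have come less far at the saddle points of the more downhill steps; this step is of the less downhill half. Over 87 classes computed alike the classes' saddle points lie at a median of 27% in the most downhill third of the classes, by their median reaction energies (-107.9 kcal/mol to -31.5 kcal/mol), of 39% in the middle third and of 51% in the third at the uphill end (-9.5 kcal/mol to +39.7 kcal/mol); this step's class, at -30.8 kcal/mol, stands in the middle third; for related steps textbooks know this direction, the more downhill the earlier the saddle point, as the Hammond postulate. Of every 100 steps of this step's class 97 have the bond in C8-C5's place further along at the saddle point, 0 the one in C2-O1's place, and in 3 the two are level or no call can be made; in this step C8-C5 is the further along. Within 11 points of the median of this step's class: there lie eight of ten or more of its steps, and so much a next step of the class has to allow for; less far the more downhill that next step is.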